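Start with what the drawing settles, and no more. The first reaction is `COC[C:1](COC)=[S+:8][O-:7].C[C:9]#[CH:5]>>COC[C:1]1(COC)[S:8][O:7][C:9](C)=[CH:5]1`, and its partner is `C[C:1](C)=[S+:8][O-:7].C[C:9]#[CH:5]>>C[C:1]1(C)[S:8][O:7][C:9](C)=[CH:5]1`. In the first, C1 carries two methoxymethyl groups; in the second, it carries two methyl groups. Nothing else in the two drawings differs. Where, then, does the change sit? It sits directly on an atom that gains a bond. Two bonds form, C1-C5 and O7-C9, and a five-membered ring closes through S8. C5 is the terminal alkyne carbon and C9 the one that bears the methyl group. C1-S8 is drawn double on the left and single on the right, and C5-C9 goes from triple to double.

What could anyone infer before any calculation? From the structures one would expect the ether oxygen to act only weakly on C1. The forecaster reasoned that this pull should make C1 slightly more electrophilic and help attack by the alkyne terminus. It also expected the larger arms to make distortion at C1 and approach to C1 more demanding. The forecaster thought that the ether oxygens could reach the positive sulfur in the free reactant, which would stabilise it and raise the barrier. The forecaster judged this penalty to outweigh the electronic gain. The forecaster concluded that the methyl member would have the lower barrier, and it guessed a figure for that gap.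

The level is ωB97M-V/def2-TZVP//B3LYP-D3(BJ)/def2-SVP in the gas phase and the energies are given in electronic energy, unless something else is named; a barrier is counted from the separated molecules. On the direction of the effect, the blind forecast that the methyl member would have the lower barrier does not hold: the barrier in electronic energy above the separated molecules at ωB97M-V/def2-TZVP//B3LYP-D3(BJ)/def2-SVP in the gas phase for the methyl member, 23.6 kcal/mol, is higher than that for the methoxymethyl member, 19.7 kcal/mol. The blind forecast of 1.5 kcal/mol for the gap by which the methyl member would lie below the other, both barriers taken in electronic energy above the separated molecules at ωB97M-V/def2-TZVP//B3LYP-D3(BJ)/def2-SVP in the gas phase, came out 5.4 kcal/mol too large. From one member to the other, the barrier in electronic energy above the separated molecules at ωB97M-V/def2-TZVP//B3LYP-D3(BJ)/def2-SVP in the gas phase of the methoxymethyl member lies 3.9 kcal/mol below that of the methyl member.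

A barrier alone leaves the saddle points unexamined, so what do they look like? For the quantities that come now, charges are IAO charges and bond orders are Wiberg bond orders in the IAO basis, at B3LYP-D3(BJ)/def2-SVP. Where on the path does each one stand? The transition state is early in both members. The changed groups stand on C1. The question now concerns that atom itself: what charge does it carry? The charge on C1 at the transition state of the methyl member, -0.09 e, is more positive than that at the transition state of the methoxymethyl member, -0.15 e. And what of the two new bonds, C1-C5 and O7-C9, and the other reacting atoms? The two members are about the same in the share of its change in bond order that C1-C5 has made, the share of its change in bond order that O7-C9 has made, the charge on O7, the charge on C5 and the charge on C9, all at the transition state.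

Where does each step end? The reaction energy in electronic energy between the separate, relaxed molecules of the two sides at ωB97M-V/def2-TZVP//B3LYP-D3(BJ)/def2-SVP in the gas phase for the methyl member, -48.9 kcal/mol, is higher than that for the methoxymethyl member, -55.7 kcal/mol. One check remains for a sceptic: how far does the effect hang on the method? The barrier in electronic energy above the separated molecules at B3LYP-D3(BJ)/def2-SVP in the gas phase for the methoxymethyl member, 9.3 kcal/mol, is lower than that for the methyl member, 14.2 kcal/mol.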